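`FC(F)(F)c1cccc([N:1]=[N+:6]=[N-:5])c1.C1[CH:4]=[CH:8]1`

The ring in which the bonds change holds five reacting atoms: N1, N6 and N5 of the azide, with C8 and C4 of the alkene. Three of them are nitrogens in a line, N1 joined to N6 and N6 joined to N5, with a formal positive charge on N6 and a formal negative charge on N5. N1 carries the aryl ring, and the trifluoromethyl group stands meta to it on that ring. The other two are the carbons of the double bond C4-C8, which belongs to a ring of three carbons; the third carbon of that ring is a methylene group. The reaction as drawn is `FC(F)(F)c1cccc([N:1]=[N+:6]=[N-:5])c1.C1[CH:4]=[CH:8]1>>FC(F)(F)c1cccc([N:1]2[N:6]=[N:5][C@@H:8]3C[C@H:4]23)c1`.

As drawn, from left to right, this step is a 1,3-dipolar cycloaddition of an azide to an alkene.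

Reading the two sides against each other, two bonds form: N1-C4 and N5-C8. They close the ring of five, which in the product shares C4-C8 with the ring of three carbons. C4-C8 drops to a single bond, and N1-N6 drops to a single bond. The formal charges on N5 and N6 are absent from the product as drawn. C4 and C8 each keep one hydrogen and are drawn there as stereocentres. The aryl ring and the trifluoromethyl group stay the same on both sides.

The path can now be followed from the reactant end. By bond order is meant the Wiberg bond order in the IAO basis. Unless the sentence names something else, read every energy as electronic energy at B3LYP-D3(BJ)/def2-SVP in the gas phase and every barrier as measured from the complex of the two partners.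

Near the reactant end of the stretch in which the bonds change, how far does N1 stand from C4 and N5 from C8, and what energy belongs to that point? 1% of the way along the stretch of the path in which the bonds change, the electronic energy at B3LYP-D3(BJ)/def2-SVP in the gas phase lies 9.1 kcal/mol above the complex of the two partners; N1-C4 measures 2.54 Å (bond order 0.06), N5-C8 measures 2.65 Å (0.05).

How high is the top of the path? The calculation finds a barrier of 15.1 kcal/mol above the complex of the two partners, in electronic energy at B3LYP-D3(BJ)/def2-SVP in the gas phase. Beside it stands a barrier of 18.6 kcal/mol above the complex of the two partners, in electronic energy at ωB97M-V/def2-TZVP//B3LYP-D3(BJ)/def2-SVP in the gas phase.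

Where on the path does the transition state lie? 33% of the stretch of the path in which the bonds change lies before the transition state. Early or late is judged here by the bond orders: on average the two forming bonds have come 25% of their way at the transition state (early under 40%, late over 60%), which makes it early; the place on the way, in per cent of the stretch, is a second measure. Across the whole step, along the path the bonds change in one stage.

N1-C4 and N5-C8 are again the bonds to look at. Beyond the transition state, what lengths and bond orders have they reached, and what is the energy? 49% of the way along the stretch of the path in which the bonds change, the electronic energy at B3LYP-D3(BJ)/def2-SVP in the gas phase lies 12.0 kcal/mol above the complex of the two partners; N1-C4 measures 2.13 Å (bond order 0.41), N5-C8 measures 2.01 Å (0.50).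

The path goes on beyond the point at 49% of that stretch: the energy there is still 60.1 kcal/mol above the minimum at the product end of the path. The calculation assigns the step a -48.1 kcal/mol reaction energy between the minima at the two ends of the path, in electronic energy at B3LYP-D3(BJ)/def2-SVP in the gas phase.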